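A: In `C[Se@@:9](=[O:6])[CH2:4]/[CH:2]=[CH:5]/c1cccc(C(F)(F)F)c1>>C[Se:9][O:6][C@@H:5](c1cccc(C(F)(F)F)c1)[CH:2]=[CH2:4]`, C5-O6 forms and C4-Se9 breaks. In the same step C2-C4 rises to a double bond, while C5-C2 drops to a single bond and Se9-O6 drops to a single bond as well. C4, C2, C5, O6 and Se9 are the reacting atoms, and at the transition state they form a ring of five atoms.

B: So O6 stays on Se9 and picks up C5, while Se9 lets go of C4. What do you want to vary?

A: One group, the one on C5. Above it is a 3-(trifluoromethyl)phenyl group; in `C[Se@@](=O)C/C=C/C(C)(C)C` a tert-butyl group takes its place, and nothing else differs.

B: Then the change sits directly on a reacting atom, the carbon that receives O6, and that carbon is also one end of the double bond C5-C2 in the reactant. What does the swap do to the barrier? Which bond responds at the transition state, and how far? And where does each reaction end?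

A: The barrier comes before anything else. Unless something else is named, barriers are counted from the minimum at the reactant end of the path and given in electronic energy, in the gas phase, at ωB97M-V/def2-TZVP//B3LYP-D3(BJ)/def2-SVP. On that footing, from the 3-(trifluoromethyl)phenyl member to the tert-butyl member the barrier in electronic energy above the minimum at the reactant end of the path at ωB97M-V/def2-TZVP//B3LYP-D3(BJ)/def2-SVP in the gas phase goes down by 1.6 kcal/mol, from 16.4 kcal/mol to 14.8 kcal/mol.

B: Now the two transition states. The group stands on C5. The next bond to ask about is C5-O6. How far has it come in each member, and what do C5 and C4 carry?

A: A definition is needed here: by bond order is meant the Wiberg bond order in the IAO basis, by charge the IAO charge, at B3LYP-D3(BJ)/def2-SVP. With that in hand, the two members are about the same in the share of its change in bond order that C5-O6 has made, the charge on C5 and the charge on C4, all at the transition state.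

B: Then C4-Se9, the bond that breaks. C4 stands two bonds away from C5. How far has this one come?

A: The share of its change in bond order that C4-Se9 has made at the transition state of the tert-butyl member, 46%, is smaller than that at the transition state of the 3-(trifluoromethyl)phenyl member, 56%. As for the two bonds within one member, at the transition state of the 3-(trifluoromethyl)phenyl member, C5-O6 is less advanced than C4-Se9.

B: Selenium and oxygen remain bonded to each other throughout. What charges do they carry at the saddle point?

A: The charge on Se9 at the transition state of the 3-(trifluoromethyl)phenyl member, 0.72 e, is more negative than that at the transition state of the tert-butyl member, 0.75 e. Beside that, the charge on O6 at the transition state of the tert-butyl member, -0.75 e, is more negative than that at the transition state of the 3-(trifluoromethyl)phenyl member, -0.72 e.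

B: Where does each step end?

A: The reaction energy in electronic energy between the minima at the two ends of the path at ωB97M-V/def2-TZVP//B3LYP-D3(BJ)/def2-SVP in the gas phase for the tert-butyl member, -15.5 kcal/mol, is lower than that for the 3-(trifluoromethyl)phenyl member, -12.3 kcal/mol.

B: And the barriers from the method that produced the geometries?

A: The calculation has an 8.2 kcal/mol barrier in electronic energy above the minimum at the reactant end of the path at B3LYP-D3(BJ)/def2-SVP in the gas phase for the 3-(trifluoromethyl)phenyl member, and beside it stands a 7.1 kcal/mol barrier in electronic energy above the minimum at the reactant end of the path at B3LYP-D3(BJ)/def2-SVP in the gas phase for the tert-butyl member.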